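`CO[C:2](C)=[C:5]=O.C1CC1[CH:9]=[O:7]>>CO[C@@:2]1(C)[C:5](=O)[O:7][C@@H:9]1C1CC1`

`CC(C)[C:2](C)=[C:5]=O.C1CC1[CH:9]=[O:7]>>CC(C)[C@@:2]1(C)[C:5](=O)[O:7][C@@H:9]1C1CC1`

As drawn, from left to right, either reaction is a [2+2] cycloaddition of a ketene with a carbonyl compound to a beta-lactone.

Single change between the two: the group on C2 of the ketene, methoxy in the methoxy member and isopropyl in the isopropyl member. The methoxy group is attached to C2 through its oxygen, the isopropyl group through its central carbon. Everything else in the reactants is shared. In each ketene, C2 also carries a methyl group and is double-bonded to C5, and C5 is double-bonded to its own oxygen. The second molecule is the same in both members: cyclopropanecarbaldehyde, with C9 double-bonded to O7. C9 also carries one hydrogen and the cyclopropyl group.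

For both members, C2-C9 forms and C5-O7 forms. Nothing breaks outright: C2-C5 drops to a single bond, and C9-O7 drops to a single bond. The changed group sits directly on C2, an atom that gains a bond, and next to C5, which gains one too.

Each product is a four-membered lactone ring. Going round it: C2, C5, O7, C9. C5 keeps its carbonyl oxygen outside the ring, C2 carries the methyl group and the changed group, and C9 carries the hydrogen and the cyclopropyl group. Both products are drawn with a defined configuration at C2 and C9.

The zero of both barriers is the separated molecules; at 1.0 kcal/mol or less a gap counts as too close to call; all barriers here are electronic energies from one level, B3LYP-D3(BJ)/def2-SVP; both media are asked on one set of geometries, optimised in the gas phase.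

The methoxy member's barrier stands at 17.4 kcal/mol and the isopropyl member's at 24.2 kcal/mol in the gas phase; the gap is 6.8 kcal/mol, and the lower barrier is the methoxy member's.

The methoxy member comes to a barrier of 16.9 kcal/mol in a conductor-like polarizable continuum model of acetonitrile, the isopropyl member to one of 23.8 kcal/mol: the two lie 6.9 kcal/mol apart, and the methoxy member has the lower barrier.

Between the gas phase and the conductor-like model of acetonitrile the two barriers move by -0.5 kcal/mol (the methoxy member) and -0.4 kcal/mol (the isopropyl member): the gap (the isopropyl member's barrier less the methoxy member's) goes from +6.8 kcal/mol to +6.9 kcal/mol and so moves by 0.1 kcal/mol.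

Across 455 counted pairs of 355 reactions in this class, by size, the median move is 0.9 kcal/mol for a barrier and 0.7 kcal/mol for a gap, and eight gaps of ten move by 1.5 kcal/mol or less; of the 332 pairs whose gap is called in the gas phase, the order is kept in the conductor-like model of acetonitrile by 306, turned round by 5 and too close to call for 21; the count holds this pair too.

For a further pair of this class, carry the gap over from the gas phase to the conductor-like model of acetonitrile unchanged and allow 1.5 kcal/mol, which covers eight cases of ten; against a gap's 0.7 kcal/mol, a barrier's own median move is 0.9 kcal/mol: more, but not twice as much; these numbers are on the change of medium alone, not on how true the continuum model is.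

This pair's own move of the gap, 0.1 kcal/mol, lies within the 1.5 kcal/mol of eight in ten; the methoxy member has the lower barrier in the gas phase and in the conductor-like model of acetonitrile alike: the order holds.

How often such an estimate holds was counted on some computed cases of the class; for further cases it may hold less often.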